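I begin with what the forecaster could see. It had the structures, the bonds that change, the level and the medium. What could it not see? Any energy, any length, any bond order. I take the same starting place and look at the reaction as drawn: `C1C[C@H:9]([O:2][CH3:1])[C@@H:7]1[CH3:4]>>[CH4:1].C(C[CH:9]=[O:2])[CH:7]=[CH2:4]`.

I read it atom by atom. C1 is the methyl carbon of the methoxy group. O2 joins C1 to C9. C9 and C7 are neighbours in a four-membered ring. C4 is the methyl carbon on C7, and H4 is one of its hydrogens. On the right stand methane and an open chain with a carbonyl at one end and a double bond at the other.

Now I list the changes. Three bonds break: C4-H4, C9-C7 and C1-O2. One bond forms: C1-H4. C7-C4 rises to a double bond. O2-C9 rises to a double bond. The four-membered ring opens. H4 moves from C4 to C1. The reacting atoms form a ring of six atoms: H4, C4, C7, C9, O2 and C1.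

Next comes the forecaster's line of thought. The forecaster reasoned that a saturated methyl carbon would have to accept H4 while losing its bond to O2. It judged that alkyl carbon-oxygen bonds were not weak. It argued that the methyl group would have no way to stabilize partial charge or radical character. It concluded that the step would be costly.

The forecaster reasoned that the four-membered ring would make C9-C7 cheaper to stretch. It thought that the lone pair on O2 could start to feed the developing carbonyl. C1-O2 should lengthen as C1 flattens to receive H4. For the look of the transition state, the forecaster judged that breaking and making would stand at the same stage. It concluded that the saddle point would be central.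

I commit to that list and turn to the calculation. I take the height of the climb. The level is M06-2X/def2-TZVP//B3LYP-D3(BJ)/def2-SVP in the gas phase and the energies are given in electronic energy, unless something else is named; a barrier is counted from the minimum at the reactant end of the path. In the calculation, with the saddle point and the minima on both sides kept as optimised at B3LYP-D3(BJ)/def2-SVP, the barrier in electronic energy above the minimum at the reactant end of the path in the gas phase comes to 80.3 kcal/mol at B3LYP-D3(BJ)/def2-SVP, 88.6 kcal/mol at ωB97M-V/def2-TZVP and 90.4 kcal/mol at M06-2X/def2-TZVP. The blind forecast of 70.0 kcal/mol for the barrier in electronic energy above the minimum at the reactant end of the path at M06-2X/def2-TZVP//B3LYP-D3(BJ)/def2-SVP in the gas phase came out 20.4 kcal/mol too low. The step also has a reaction energy in electronic energy between the minima at the two ends of the path at M06-2X/def2-TZVP//B3LYP-D3(BJ)/def2-SVP in the gas phase that comes to -1.5 kcal/mol.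

I go to the ring bond. The calculation has C9-C7 at 1.56 Å at the reactant end of the path and C9-C7 at 1.80 Å at the transition state. The forecast of 2.20 Å for C9-C7 came out 0.40 Å too long.

I go to the carbon-oxygen bond. The optimised structures give C1-O2 at 1.40 Å at the reactant end of the path and C1-O2 at 2.13 Å at the transition state. The forecast of 2.10 Å for C1-O2 came out 0.03 Å too short, which counts as a hit.

I follow H4 now. Its two end points are C4-H4 at 1.10 Å at the reactant end of the path and C1-H4 at 1.10 Å at the product end of the path. Between them, C4-H4 at the transition state, 1.20 Å, is shorter than C1-H4, 1.54 Å. The motion across the saddle point comes as a single imaginary frequency of 798i cm-1. C1-H4 makes up 48% of the stretching of the four forming and breaking bonds in the imaginary mode, and C4-H4 makes up 33% of the stretching of the four forming and breaking bonds in the imaginary mode. C9-C7 makes up 13% of the stretching of the four forming and breaking bonds in the imaginary mode, and C1-O2 makes up 6% of the stretching of the four forming and breaking bonds in the imaginary mode.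

My last question is how far each bond has come. Charges are IAO charges and bond orders are Wiberg bond orders in the IAO basis, at B3LYP-D3(BJ)/def2-SVP. Along the path the bonds change in one stage. The bond order of C1-O2 at the transition state, 0.42, is smaller than that of C9-C7, 0.65. The new double bonds carry a C7-C4 bond order of 1.17 at the transition state and an O2-C9 bond order of 1.35. I check the two atoms of the carbon-oxygen bond. C1 carries a charge of -0.16 e on C1 at the reactant end of the path and a charge of -0.32 e on C1 at the transition state. O2 carries a charge of -0.38 e on O2 at the reactant end of the path and a charge of -0.46 e on O2 at the transition state.

I go through the bonds one by one. C1-O2 has made 58% of its change in bond order, and C1-H4 has made 31% of its change in bond order. C4-H4 has made 32% of its change in bond order, and C9-C7 has made 32% of its change in bond order. The step has a synchronicity of 0.83 at the transition state. On average the four forming and breaking bonds stand at 38% of their change in bond order at the transition state. The blind forecast that the transition state would be central does not hold: the saddle point is early.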